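The forecaster had the drawn structures, the bonds that change, the level and the medium before it; it could see no number of the calculation. The step in front of it, with labels on the reacting atoms, is `CN(C)[C@@H]1[C@@H](C#N)[C@@H:6]2[CH:5]=[CH:9][C@H:2]1[N:7]=[N:3]2>>CN(C)[C@@H]1[C@@H](C#N)[CH:6]=[CH:5][CH:9]=[CH:2]1.[N:7]#[N:3]`. The step drawn here, read from left to right, is a retro-Diels-Alder loss of dinitrogen from the bicyclic adduct of an azine and an alkene. The carbon skeleton of the reactant is a ring of six atoms, spanned by a bridge of two nitrogen atoms. N7 is bonded to C2 and N3 to C6, and the bridge holds a double bond between N7 and N3. C5 and C9 carry the alkene double bond on the other side of the ring. The carbon bonded to C2 bears the dimethylamino group, and the carbon bonded to C6 bears the cyano group. In the drawn products C2-N7 and N3-C6 are broken, and N7-N3 rises to the triple bond of free dinitrogen. C6-C5 and C2-C9 rise to double bonds, and C5-C9 drops to a single bond, which leaves a ring with two conjugated double bonds.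

The forecaster reasoned that the strong triple bond of the departing dinitrogen would make the step strongly exothermic. It reasoned that so downhill a step should pass through an early transition state with both carbon-nitrogen bonds stretched only modestly. The forecaster thought that the dimethylamino group could stabilize positive character developing at C2 as C2-N7 loosened. It thought that the cyano group would do little to help C6 release N3. The forecaster concluded that C2-N7 would be slightly the longer of the two bonds at the transition state, and it guessed a separate length for each. The forecaster expected the loss of dinitrogen to be easy beside ordinary cycloreversions, since the departing fragment would be exceptionally stable and the six-electron transition state should be allowed. It guessed a single figure for the barrier on those grounds.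

The calculation starts from the reactant minimum, which has C2-N7 at 1.52 Å at the reactant end of the path and N3-C6 at 1.53 Å. The optimised saddle point has C2-N7 at 1.80 Å at the transition state. The forecast of 2.12 Å for C2-N7 proved 0.32 Å too long. For the bond on the other side of the bridge, the same structure has N3-C6 at 1.83 Å. The forecast of 2.05 Å for N3-C6 proved 0.22 Å too long. C2-N7 at the transition state, 1.80 Å, and N3-C6, 1.83 Å, are about the same.

Lengths alone leave open what remains of each bond. The charges are IAO charges and the bond orders are of Wiberg's kind, in the IAO basis, at B3LYP-D3(BJ)/def2-SVP. The saddle point carries a C2-N7 bond order of 0.60 at the transition state and an N3-C6 bond order of 0.59. C2-N7 has covered 35% of the way to its product bond order, and N3-C6 has covered 36% of the way to its product bond order. The carbon framework at this point shows a C2-C9 bond order of 1.24, a C6-C5 bond order of 1.25 and a C5-C9 bond order of 1.59, while the nitrogen pair has an N7-N3 bond order of 2.32. The two breaking bonds have made 35% of their change in bond order on average. N3-C6 and C2-N7 are about equally far along at the transition state. Followed along the whole route, along the path N3-C6 and C2-N7 change together, and the path has a single stage. As for where the saddle point lies on that route, the blind forecast that the transition state would be early holds: this is an early transition state.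

Energies remain. Here unless something else is named, barriers are counted from the minimum at the reactant end of the path and given in electronic energy, in the gas phase, at ωB97M-V/def2-TZVP//B3LYP-D3(BJ)/def2-SVP. Across the whole step the calculation gives a reaction energy that comes to -40.5 kcal/mol in electronic energy between the minima at the two ends of the path at ωB97M-V/def2-TZVP//B3LYP-D3(BJ)/def2-SVP in the gas phase. The climb to the saddle point is a barrier that comes to 8.9 kcal/mol in electronic energy above the minimum at the reactant end of the path at ωB97M-V/def2-TZVP//B3LYP-D3(BJ)/def2-SVP in the gas phase. The blind forecast of 28.0 kcal/mol for the barrier in electronic energy above the minimum at the reactant end of the path at ωB97M-V/def2-TZVP//B3LYP-D3(BJ)/def2-SVP in the gas phase proved 19.1 kcal/mol too high.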